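Look first at what is drawn, before any number. The reaction is `F/[CH:4]=[CH:2]/[CH:6]=[CH2:5].c1coc([CH:7]=[O:1])n1>>F[C@H:4]1[CH:2]=[CH:6][CH2:5][O:1][C@H:7]1c1ncco1`. In the diene `F/[CH:4]=[CH:2]/[CH:6]=[CH2:5]` a fluorine sits on C4, one of the two end carbons, and C5 is the bare methylene end. In the aldehyde `c1coc([CH:7]=[O:1])n1` an oxazol-2-yl group sits on C7. What is changed? One group: in `Clc1ccccc1[CH:7]=[O:1]` a 2-chlorophenyl group stands on C7 in its place, with the chlorine on the ring carbon next to the attachment point. Which bonds must form? C4-C7 forms and C5-O1 forms, closing a ring of six atoms. You can see that the varied group stands directly on an atom that gains a bond.

What would you expect from the structures alone? The forecaster reasoned that the pull of the group on C7 on the carbon-oxygen double bond would govern the rate. It judged that the oxazol-2-yl group would pull strongly, with its attachment carbon between a ring nitrogen and a ring oxygen. The 2-chlorophenyl group should activate the aldehyde weakly, and its chlorine should get in the way of the diene carbons. The forecaster expected the lower barrier for the oxazol-2-yl member, and it also guessed the size of the gap.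

Unless something else is named, barriers are counted from the separated molecules and given in electronic energy, in the gas phase, at ωB97M-V/def2-TZVP//B3LYP-D3(BJ)/def2-SVP. The blind forecast that the oxazol-2-yl member would have the lower barrier holds: the barrier in electronic energy above the separated molecules at ωB97M-V/def2-TZVP//B3LYP-D3(BJ)/def2-SVP in the gas phase for the 2-chlorophenyl member, 25.7 kcal/mol, is higher than that for the oxazol-2-yl member, 24.5 kcal/mol. On the size of the separation, the blind forecast of 2.5 kcal/mol for the gap by which the oxazol-2-yl member would lie below the other, both barriers taken in electronic energy above the separated molecules at ωB97M-V/def2-TZVP//B3LYP-D3(BJ)/def2-SVP in the gas phase, came out 1.3 kcal/mol too large, which counts as a hit. What does the change on C7 do to the barrier, then? The barrier in electronic energy above the separated molecules at ωB97M-V/def2-TZVP//B3LYP-D3(BJ)/def2-SVP in the gas phase of the oxazol-2-yl member lies 1.2 kcal/mol below that of the 2-chlorophenyl member.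

Now open up the transition state of each member. The bond orders are of Wiberg's kind, in the IAO basis and the charges are IAO charges, at B3LYP-D3(BJ)/def2-SVP. How far has each new bond come? Take C4-C7 on the changed carbon, then C5-O1 at the other end of the forming ring. C5-O1 and C4-C7 are about equally far along at the transition state of the 2-chlorophenyl member. Set the two members side by side and include the charges on the four atoms that gain bonds: the two members are about the same in the share of its change in bond order that C4-C7 has made, the share of its change in bond order that C5-O1 has made, the charge on C4, the charge on C5, the charge on C7 and the charge on O1, all at the transition state. Where on the path does the saddle point stand? The transition state is central in both members.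

Where does the step end? The reaction energy in electronic energy between the separate, relaxed molecules of the two sides at ωB97M-V/def2-TZVP//B3LYP-D3(BJ)/def2-SVP in the gas phase for the 2-chlorophenyl member, -26.3 kcal/mol, and that for the oxazol-2-yl member, -26.2 kcal/mol, are about the same.

One more comparison of the barriers remains, and you can weigh it for yourself. The barrier in electronic energy above the separated molecules at B3LYP-D3(BJ)/def2-SVP in the gas phase for the 2-chlorophenyl member, 19.9 kcal/mol, and that for the oxazol-2-yl member, 19.3 kcal/mol, are about the same.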